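Look at what sits on the reacting atoms in `C[N:2]=[N+:3]=[N-:9].C[C:8]#[C:5]c1cccnc1>>C[n:2]1[n:3][n:9][c:8](C)[c:5]1-c1cccnc1`. The step drawn here, read from left to right, is a 1,3-dipolar cycloaddition of an azide to an alkyne. What do you find in the azide, `C[N:2]=[N+:3]=[N-:9]`? A methyl group on N2 and a chain of three nitrogens, N2, N3 and N9, with the formal positive charge on the middle atom, N3, and the formal negative charge on the end atom, N9. And in the alkyne, `C[C:8]#[C:5]c1cccnc1`? Its triple bond runs between C5 and C8. C8 carries a methyl group. C5 carries a pyridine ring, with one ring carbon between the point of attachment and the ring nitrogen. Which bonds must form? Two of them, N2-C5 and N9-C8. So the methyl-bearing end of the azide meets the carbon with the pyridine ring, and the bare end meets the carbon with the methyl group. What is new in `C[c:8]1[n:9][n:3][n:2](C)[c:5]1-c1cccnc1`? A triazole ring, closed by those two bonds, with no formal charges left: N2 now bears the methyl group and C5, C5 bears the pyridine ring and N2, and C8 bears the methyl group and N9.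

Both barriers count from the separated molecules, at B3LYP-D3(BJ)/def2-SVP in the gas phase, with geometries and harmonic frequencies of that level; in this class two molecules meet at the saddle point. At absolute zero the vibrations still hold energy, the zero-point energy; its change up to the saddle point corrects the electronic barrier. This step has an electronic barrier of 14.8 kcal/mol; with zero-point energy it stands at 15.7 kcal/mol: a correction of +0.9 kcal/mol. Among 177 steps of this class the correction runs from +0.5 kcal/mol to +0.9 kcal/mol in four cases of five, with +0.7 kcal/mol as its median; the step told here lies at the upper end of that range. On a further step of the class add 0.7 kcal/mol to the electronic barrier and keep a margin of 0.2 kcal/mol: that held in at least four of five counted steps. The rule's answer for this step is 15.5 kcal/mol, the calculated barrier 15.7 kcal/mol; they part by 0.2 kcal/mol: inside the margin.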